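`O=[C:3]([N:7]=[N+:4]=[N-:8])[CH2:9]Cl>>[N:8]#[N:4].O=[C:3]=[N:7][CH2:9]Cl`

`O=[C:3]([N:7]=[N+:4]=[N-:8])[CH2:9]Oc1ccccc1>>[N:8]#[N:4].O=[C:3]=[N:7][CH2:9]Oc1ccccc1`

Taken from left to right as drawn, the one reaction is a Curtius rearrangement and so is the other.

The chloro member and the phenoxy member each have one molecule on the left-hand side and two on the right-hand side. On the left-hand side of each, a carbonyl carbon, C3, is bonded to a methylene carbon, C9, and to an azide chain that runs N7, N4, N8. On the right-hand side of each, N4 and N8 make up the dinitrogen molecule. The other product is an isocyanate in which C3 carries the oxygen and N7, and N7 carries C9.

One bond on the right-hand side is absent from the left-hand side: C9-N7. Two bonds of the left-hand side are gone: C9-C3 and N7-N4. C3-N7 rises to a double bond, and N4-N8, drawn double on the left-hand side, is triple on the right-hand side.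

The one group that is changed is the substituent on C9: a chlorine atom in the chloro member, and a phenoxy group, bonded through its oxygen, in the phenoxy member. On both sides of each reaction, this group stands directly on C9, an atom whose bonds change. In the phenoxy member, the benzene ring is bonded to that oxygen and has no direct bond to C9.

The level B3LYP-D3(BJ)/def2-SVP and the gas phase are common to the four reaction energies; right-hand side less left-hand side, taken between the separate, relaxed molecules of the two sides: that is either member's reaction energy; the same structures, optimised at B3LYP-D3(BJ)/def2-SVP, are used for both kinds of energy, and the harmonic frequencies come from that level; two reaction energies within 1.0 kcal/mol of each other are too close to call; otherwise the more negative one is named as the lower; free energy is meant at 298.15 K, with each molecule as an ideal gas at 1 atm; where one molecule becomes two, vibration is traded for the free motion of a further molecule, and the entropy so gained puts the reaction energy in free energy below the electronic one.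

For the reaction energy in electronic energy the calculation returns -46.7 kcal/mol for the chloro member and -47.9 kcal/mol for the phenoxy member: a difference of 1.2 kcal/mol, and the phenoxy member lies lower.

The reaction energies in free energy are -59.6 kcal/mol (the chloro member) and -60.2 kcal/mol (the phenoxy member): a difference of 0.6 kcal/mol, too close to call.

The difference, the phenoxy member's reaction energy less the chloro member's, is itself a reaction energy: that of a formal exchange, the phenoxy member's reaction run forwards and the chloro member's run backwards.

The shifts from electronic energy to free energy are -12.9 kcal/mol (the chloro member) and -12.3 kcal/mol (the phenoxy member); with its sign, the difference is -1.2 kcal/mol before and -0.6 kcal/mol after the change, 0.6 kcal/mol apart.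

From 203 reactions of this class 297 pairs were formed and counted: a reaction energy shifts by 12.7 kcal/mol in the median, a difference by 0.4 kcal/mol (sizes only); eight in ten differences change by 0.8 kcal/mol at most; for the 148 pairs that can be ranked in electronic energy, the ranking in free energy is the same in 126, reversed in none and too close to call in 22; this pair was itself counted.

If the pair is a new one of this class, carry the difference in electronic energy over unchanged; eight times out of ten the difference in free energy lies within 0.8 kcal/mol of that; in 126 of the 148 ranked pairs the lower member stays the same; for a single reaction energy the median shift is 12.7 kcal/mol, two times the difference's 0.4 kcal/mol or more; whether the harmonic treatment is right in itself, these counts do not say.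

This pair: a change of 0.6 kcal/mol in the difference, within the 0.8 kcal/mol that covers eight pairs in ten; in electronic energy the lower reaction energy belongs to the phenoxy member; in free energy the call is too close.

How often such an estimate holds was counted on some computed cases of the class; for further cases it may hold less often.

The electronic reaction energies are better taken from ωB97M-V/def2-TZVP, which on the same geometries gives -55.2 kcal/mol for the chloro member and -57.0 kcal/mol for the phenoxy member.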